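Take the drawing first: you see a methylene group on each of the two ring nitrogens, and an aryl group on the carbon next to one of those methylene groups: `N#Cc1cccc([C:2]2=[CH:1][CH2:3][N:9]=[N:6][CH2:5]2)c1>>N#Cc1cccc([C:2]([CH:1]=[CH2:3])=[CH2:5])c1.[N:9]#[N:6]`. The step drawn here, read from left to right, is a retro-Diels-Alder loss of dinitrogen from a 3,6-dihydropyridazine to a diene.

Which atoms are these? On the left stands one molecule, `N#Cc1cccc([C:2]2=[CH:1][CH2:3][N:9]=[N:6][CH2:5]2)c1`, with a six-membered ring. C3 is the methylene carbon on N9, C5 the methylene carbon on N6, and a double bond joins N6 and N9. C5 is bonded to C2, which carries the aryl group, a phenyl ring with a cyano group meta to C2. A double bond joins C2 to C1, the ring carbon with one hydrogen, and C1 is bonded to C3. What do you find on the right? Two molecules: the diene `[CH2:3]=[CH:1][C:2](=[CH2:5])c1cccc(C#N)c1`, with methylene ends C3 and C5, and dinitrogen, `[N:9]#[N:6]`, made of N6 and N9. Which bonds are gone? C3-N9 and C5-N6 break, and no two atoms that were apart on the left are bonded on the right. Within the carbon chain, C3-C1 rises to a double bond, C2-C5 rises to a double bond, and C1-C2 drops to a single bond. N6-N9, double on the left, is triple on the right.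

Reaction energies are differences between the separate, relaxed molecules of the two sides; one set of geometries, optimised at B3LYP-D3(BJ)/def2-SVP, serves both levels; the comparison is of electronic energies in the gas phase. The reaction energy of this step is -33.2 kcal/mol at B3LYP/def2-SVP, -30.0 kcal/mol at B3LYP-D3(BJ)/def2-SVP; the shift is +3.2 kcal/mol. Over 345 counted steps of this class, the same change of level shifts the reaction energy by +3.9 kcal/mol in the median, by +3.3 kcal/mol to +5.6 kcal/mol in eight of ten; this step is among those counted and lies under that span. For a further step of this class, the reaction energy at B3LYP-D3(BJ)/def2-SVP is estimated as the one at B3LYP/def2-SVP plus 3.9 kcal/mol, give or take 1.7 kcal/mol, that span's farthest reach from its median; such a margin covers the move from one level to the other and says nothing of the error left at the second. For this step the rule yields -33.2 kcal/mol plus 3.9 kcal/mol, that is -29.3 kcal/mol; the calculation at B3LYP-D3(BJ)/def2-SVP has -30.0 kcal/mol; the two values lie 0.7 kcal/mol apart, inside the margin; a step beyond the span's end nearer the median can still lie inside the margin, which is the span's longer side. For steps of this kind the more reliable ωB97M-V/def2-TZVP puts the reaction energy about 5 kcal/mol lower than B3LYP-D3(BJ)/def2-SVP does, which would make it about -35 kcal/mol for this step.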